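`C[C:2]1=[C:4](Br)[CH2:8][C:1](=O)[O:9][CH2:3]1`

C2 carries a methyl group and C4 a bromine atom, and these two carbons share the carbon-carbon double bond of the ring in `C[C:2]1=[C:4](Br)[CH2:8][C:1](=O)[O:9][CH2:3]1`. Next to C4 stands C8, a methylene group, which links C4 to the carbonyl carbon C1. C1 is bonded to the ring oxygen O9, so the ester group lies within the ring. O9 is bonded in turn to C3, a second methylene group, and C3 is bonded to C2. The ring therefore has six atoms, five carbons and one oxygen. The whole equation is `C[C:2]1=[C:4](Br)[CH2:8][C:1](=O)[O:9][CH2:3]1>>C[C:2]([C:4](Br)=[CH2:8])=[CH2:3].O=[C:1]=[O:9]`. Carbon dioxide on the right contains C1, O9 and the carbonyl oxygen, so C8-C1 and C3-O9 break. O9-C1 rises to a double bond in that molecule. The other product, `[CH2:3]=[C:2](C)[C:4](=[CH2:8])Br`, keeps C8, C4, C2 and C3 as a chain of four carbons, with the methyl group still on C2 and the bromine atom still on C4. In this diene C8-C4 and C2-C3 rise to double bonds, and C4-C2 drops to a single bond. All six ring bonds therefore change in this step: two break and four change their order. The bonds to the methyl group and to bromine stand unchanged on both sides of the arrow, and C8 and C3 each hold two hydrogens on both sides. Neither side carries a formal charge. How high is the barrier to this fragmentation?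

No structure was relaxed in a solvent: each number there rests on single points at the gas-phase geometries and is set against the gas phase; energies are electronic, at B3LYP-D3(BJ)/def2-SVP, the barrier counted from the minimum at the reactant end of the path; 0.5 kcal/mol or less counts as about the same. The calculation assigns this fragmentation a barrier of 41.3 kcal/mol in the gas phase. C1 leaves the ring with both of its oxygens. Acetonitrile lowers the barrier by 2.5 kcal/mol in the conductor-like model and lowers it by 1.6 kcal/mol in SMD. Toluene lowers the barrier by 1.3 kcal/mol in the conductor-like model and lowers it by 0.5 kcal/mol in SMD: the second counts as about the same as in the gas phase. C8 and C3 become the two methylene ends of the diene. Acetonitrile leaves the barrier 1.2 kcal/mol below where toluene leaves it, both in the conductor-like model. Charges are IAO charges. The labelled atoms are C1, C2, C3, C4, C8 and O9, the ring atoms of the reactant as drawn: at them C8-C1 and C3-O9 break, C8-C4, C2-C3 and O9-C1 rise to double bonds, and C4-C2 drops to a single bond. The labelled atoms bear 0.16 e more charge, whatever its sign, at the transition state than at the reactant end of the path. Of every 100 steps computed alike whose labelled atoms bear over 0.10 e more charge, signs aside, at the transition state, acetonitrile in the conductor-like model lowers the barrier in 71, leaves it about the same in 20 and raises it in 9: this step is one of the 71 with the lower barrier; in SMD acetonitrile lowers this step's barrier.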